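Here is a step on nickel worth a careful look, with the chain on the metal and the hydrogen on its second carbon as the parts to watch: `[Ni:1](<-[P:4](C)(C)C)([Br:5])[CH2:6][CH2:3]c1ccc(C(COc2c(-c3ccncc3)cccc2)=O)cn1>>[NiH:1]<-1([Br:5])(<-[P:4](C)(C)C)<-[CH2:6]=[CH:3]1c1ccc(cn1)C(COc1c(cccc1)-c1ccncc1)=O`

In the drawing Ni1-H3 forms, and C3-H3 breaks; C3 joins Ni1 as part of the bound alkene. The step is the loss of a beta hydrogen from a nickel alkyl to the metal. In the chain, C6 is bonded to Ni1 and to C3, and C3 carries H3 and a pyridine ring; that ring bears a ketone, whose arm runs through an ether oxygen to a benzene ring with a further pyridine ring attached. OrbMol v2 (a neural network potential) provided energies and geometries. At the start Ni1 holds trimethylphosphine and bromide. At the start H3 and C3 are held by Ni1 in an agostic contact that is not drawn.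

The forecaster saw the structures, the type of step, the method and a remark on the start, but no number. The forecaster read the start as a nickel alkyl whose fourth site was already filled by the contact from C3-H3, with the costly work of opening a site and turning the chain already paid. Only a short slide of H3 from C3 to Ni1 remained, and the forecaster judged the climb small for that reason. Bromide, it argued, kept the metal fairly rich in electrons, while the neutral charge left the hold on H3 moderate rather than tight. It took trimethylphosphine as a strong, compact donor that loosened Ni1-C6, though it allowed for some angular reorganisation around the metal. It reckoned that the electron-poor pyridine ring on C3 would make H3 slightly acidic and stabilise the forming alkene, lowering the saddle point a little. Crowding at C3 might also weaken the first contact, it thought, while the remote ketone, ether and pyridine arm would count for little. It pictured a late saddle point, with the contact between Ni1 and H3 tightening quickly to stand near its final hydride length.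

Now for what the calculation found, starting with the ground it stands on. This is one step of the cycle, from a complex treated as already formed. The complex was taken as a singlet throughout. At the start C6 stands across Ni1 from P4, at the end the former H3 from Br5, and no rearranged form was examined. OrbMol v2 aims to copy ωB97M-V/def2-TZVPD; a small network trained at this level on like steps corrected the electronic energies. Here are the energies for the step, from start to end. Values are gas-phase electronic energy, measured from the starting form. The path passes through a saddle point 1.3 kcal/mol above the start. One initial conformer stands behind the barrier. The end lies at -0.1 kcal/mol against the start, which counts as level.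

How did the forecast hold up on the energy? The forecast of 5.5 kcal/mol for the barrier turned out 4.2 kcal/mol too high. In one direction, forward or back, the barrier is near the error of the method. Zero-point energy is missing from the electronic energies, while a hydrogen moves in this step. Counting zero-point energy, less than one kcal/mol is left of the forward barrier.

And what did the atoms around H3 do? Before the step Ni1-H3 is 1.60 Å, at the saddle point 1.45 Å, after the step 1.45 Å. On Ni1-H3 in the transition state the forecaster offered 1.50 Å, which is 0.05 Å too long. Before the step C3-H3 stands at 1.23 Å. No length is given for C3-H3 at the saddle, where the method is less sure. Before the step Ni1-C3 is 2.11 Å.

What about the rest of the frame along the way? Ni1-C6 is 1.88 Å before the step and 2.00 Å at the saddle point. Before the step C6-C3 is 1.47 Å, at the transition state 1.39 Å, after the step 1.36 Å. Ni1-P4 goes from 2.24 Å before the step to 2.17 Å at the saddle point and to 2.13 Å after the step. Ni1-Br5 runs from 2.30 Å before the step to 2.34 Å at the transition state and to 2.37 Å after the step.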